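In `O=[C:3]=[CH:2]/[CH:1]=[CH:9]\[CH:4]=[CH:5]\c1ccoc1>>O=[C:3]1[CH:2]=[CH:1][CH:9]=[CH:4][C@H:5]1c1ccoc1`, the bond to be made is C3-C5, and no pair of atoms bonded on the left is separated on the right. The step drawn here, read from left to right, is a six-electron ring closure of a dienylketene to a cyclohexa-2,4-dienone. The reactant `O=[C:3]=[CH:2]/[CH:1]=[CH:9]\[CH:4]=[CH:5]\c1ccoc1` is an open chain of six carbons, running C3, C2, C1, C9, C4, C5, with a ketene at one end: C3 is double-bonded both to the oxygen and to C2. The other end of the chain, C5, belongs to the C4-C5 double bond; it carries one hydrogen and a furan ring, bonded through the ring carbon beta to the ring oxygen. As drawn, the C1-C9 double bond is cis, with C2 and C4 on one side, and the C4-C5 double bond is trans, with C9 and the furan ring on opposite sides. The product `O=[C:3]1[CH:2]=[CH:1][CH:9]=[CH:4][C@H:5]1c1ccoc1` is a six-membered carbocycle closed by the new C3-C5 bond. C3-C2 drops to a single bond, and C3 becomes the carbonyl carbon of a ring ketone. C1-C9 and C4-C5 each drop to a single bond, while C2-C1 and C9-C4 each rise to a double bond. C5 now bears four different groups, namely C3, C4, the furan ring and hydrogen, and the product is drawn with one defined configuration at that carbon. The class is one in which one molecule becomes another; a reaction energy here is the product side's energy less the reactant side's, taken between the reactant and the product, each at its lowest located minimum; the geometries, the harmonic frequencies and the energies all come from one level, B3LYP-D3(BJ)/def2-SVP in the gas phase; free energies are for ideal gases at 298.15 K, each species at 1 atm. The correction of this step is +3.4 kcal/mol: its reaction energy is -17.2 kcal/mol in electronic energy and -13.8 kcal/mol in free energy. The correction splits into +1.0 kcal/mol from zero-point energy and thermal enthalpy and +2.4 kcal/mol from the entropy term. Across all classes, over 14,077 computed steps in which one molecule becomes another (none larger than 26 non-hydrogen atoms), the correction has a median of 0.0 kcal/mol, and four in five lie between -1.7 kcal/mol and +2.8 kcal/mol; for any such step of a class not counted here the electronic reaction energy stands as the estimate; margin 2.8 kcal/mol. In this class by itself 127 steps are counted: a median correction of +3.4 kcal/mol, with four in five from +2.6 kcal/mol to +4.3 kcal/mol; the step told here stands inside that range. The finer rule puts the reaction energy in free energy of a further step of the class at its electronic reaction energy plus 3.4 kcal/mol, margin 0.9 kcal/mol (how far that range reaches from its median); both margins are on the correction between the two kinds of energy, neither on the level's own error. This step by the coarser rule: -17.2 kcal/mol unchanged, against -13.8 kcal/mol from the calculation, a gap of 3.4 kcal/mol, outside that rule's margin of 2.8 kcal/mol. With the class's median, -17.2 kcal/mol plus 3.4 kcal/mol, the estimate for this step, -13.8 kcal/mol, meets the computed value to the tenth; here the class's rule comes nearer.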